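I start with what is drawn. The azide is `COC(=O)[N:2]=[N+:1]=[N-:5]`. The ester group sits on N2. N1 is the middle nitrogen and carries a formal positive charge. N5 is the terminal nitrogen, carries a formal negative charge and has no substituent at all. The partner is the alkyne `CC(C)C[C:6]#[CH:3]`. The isobutyl group sits on C6. C3 is the terminal carbon and carries a hydrogen. So each reactant has one substituted end and one bare end.

Now the fork. The two ends of the azide can meet the two ends of the alkyne in two ways. Two bonds form on each path, and the question is only which atoms pair up.

I write down the one way: `COC(=O)[N:2]=[N+:1]=[N-:5].CC(C)C[C:6]#[CH:3]>>COC(=O)[n:2]1[n:1][n:5][c:6](CC(C)C)[cH:3]1`. Here N2-C3 forms and N5-C6 forms. I call it the substituted carbon at terminal nitrogen path. In its product, the ester group stands on N2, the ring neighbour of N2 is C3 with its hydrogen, and the isobutyl group stands on C6, bonded to N5.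

I write down the other way: `COC(=O)[N:2]=[N+:1]=[N-:5].CC(C)C[C:6]#[CH:3]>>COC(=O)[n:2]1[n:1][n:5][cH:3][c:6]1CC(C)C`. Here N2-C6 forms and N5-C3 forms. I call it the substituted carbon at substituted nitrogen path. In its product, C6 is bonded to N2, so the ester group and the isobutyl group stand on neighbouring ring atoms.

Each product has a five-membered ring of three nitrogens and two carbons. The two products differ only in where the isobutyl group stands.

What would the structures lead one to think? The forecaster mistakenly reasoned that the ester group would make N2 the electrophilic end of the azide, though that end is in fact the terminal nitrogen, N5. It reasoned that the alkyl group on C6 would push density toward C3. The forecaster thought that the filled orbital of the alkyne would be largest on C3. From its mistaken premise about the azide, it judged that N2 and C3 would be the best matched pair. The rival pairing would join N2 to the less nucleophilic C6. The forecaster expected the isobutyl group to come in right next to the ester group on that rival path. The forecaster expected that the substituted carbon at terminal nitrogen path would have the lower barrier.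

The level is ωB97M-V/def2-TZVP//B3LYP-D3(BJ)/def2-SVP in the gas phase, the energies are given in electronic energy and a barrier is counted from the separated molecules, unless something else is named. The blind forecast that the substituted carbon at terminal nitrogen path would have the lower barrier does not hold: the barrier in electronic energy above the separated molecules at ωB97M-V/def2-TZVP//B3LYP-D3(BJ)/def2-SVP in the gas phase on the substituted carbon at substituted nitrogen path, 20.0 kcal/mol, and that on the substituted carbon at terminal nitrogen path, 20.9 kcal/mol, are about the same.

I pin down the gap next. The barrier in electronic energy above the separated molecules at ωB97M-V/def2-TZVP//B3LYP-D3(BJ)/def2-SVP in the gas phase of the substituted carbon at terminal nitrogen path and that of the substituted carbon at substituted nitrogen path lie 0.9 kcal/mol apart, which counts as about the same. I commit to that and write down the verdict: the substituted carbon at substituted nitrogen path and the substituted carbon at terminal nitrogen path lie too close to name a winner.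

Now I go to the two transition states. I fix my yardstick before I read them. By bond order is meant the Wiberg bond order in the IAO basis, by charge the IAO charge, at B3LYP-D3(BJ)/def2-SVP. I clear away what the two paths share. The two paths are about the same in the mean share of their change in bond order that the two forming bonds have made, the charge on N2 and the charge on N5, all at the transition state. Then the position of both on their paths: the transition state is early in both paths.

That leaves what differs. I ask how evenly each pair of forming bonds moves. The synchronicity at the transition state of the substituted carbon at substituted nitrogen path, 0.84, is smaller than that at the transition state of the substituted carbon at terminal nitrogen path, 0.96. I stay with the substituted carbon at terminal nitrogen path for a moment. At the transition state of the substituted carbon at terminal nitrogen path, N5-C6 and N2-C3 are about equally far along. Its two alkyne carbons carry -0.18 e on C3 at the transition state of the substituted carbon at terminal nitrogen path and -0.03 e on C6.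

I cross to the substituted carbon at substituted nitrogen path and read the same two atoms in the same sequence. There I find -0.24 e on C3 at the transition state of the substituted carbon at substituted nitrogen path and 0.04 e on C6.

Next I look at the far end of each path, the two ring products. The reaction energy in electronic energy between the separate, relaxed molecules of the two sides at ωB97M-V/def2-TZVP//B3LYP-D3(BJ)/def2-SVP in the gas phase on the substituted carbon at substituted nitrogen path, -67.0 kcal/mol, and that on the substituted carbon at terminal nitrogen path, -67.3 kcal/mol, are about the same.

One check remains on the barriers, with the method that gave the geometries. The barrier in electronic energy above the separated molecules at B3LYP-D3(BJ)/def2-SVP in the gas phase on the substituted carbon at substituted nitrogen path, 12.5 kcal/mol, is lower than that on the substituted carbon at terminal nitrogen path, 14.2 kcal/mol.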